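`C[S:4]Cc1cc(F)cc(F)c1.[CH3:6][Br:5]`

Sulfur S4 carries two carbon arms: a methyl group and a benzyl group whose ring has two fluorine atoms, each meta to the benzylic carbon. The other partner is methyl bromide, in which carbon C6 bears three hydrogens and Br5. The drawing gives `C[S:4]Cc1cc(F)cc(F)c1.[CH3:6][Br:5]>>C[S@@+:4](Cc1cc(F)cc(F)c1)[CH3:6].[Br-:5]`. The new bond S4-C6 forms, and C6-Br5 breaks. Sulfur ends with three carbon substituents and a positive charge, and bromine leaves as the bromide ion. The step drawn here, read from left to right, is a bimolecular alkylation of a sulfide by an alkyl halide to a sulfonium salt.

What should such a step cost? From the structures one would expect sulfur to attack C6 and push bromide out. The forecaster reasoned that sulfur is a soft nucleophile toward a soft methyl carbon. It reasoned that bromide is a good leaving group. The two fluorine atoms should make the sulfur lone pair somewhat less available, and that should nudge the barrier up slightly. The forecaster judged that effect to be weak through the ring. The forecaster argued that two neutrals going to a pair of ions would depend on the polar medium. That medium should stabilise the sulfonium and especially the bromide ion, and the forecaster expected this to cover the lost carbon-bromine bond only in part. The forecaster concluded that the barrier would be within reach and that the reaction would release energy.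

How high is the saddle point? The level is ωB97M-V/def2-TZVP//B3LYP-D3(BJ)/ma-def2-SVP (with p functions on hydrogen) in a conductor-like polarizable continuum model of acetonitrile and the energies are given in electronic energy, unless something else is named; a barrier is counted from the separated molecules; the geometries were optimised in that medium too. The calculation finds a 17.2 kcal/mol barrier in electronic energy above the separated molecules at ωB97M-V/def2-TZVP//B3LYP-D3(BJ)/ma-def2-SVP (with p functions on hydrogen) in a conductor-like polarizable continuum model of acetonitrile. The blind forecast of 23.0 kcal/mol for the barrier in electronic energy above the separated molecules at ωB97M-V/def2-TZVP//B3LYP-D3(BJ)/ma-def2-SVP (with p functions on hydrogen) in a conductor-like polarizable continuum model of acetonitrile came out 5.8 kcal/mol too high.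

What happens to that figure as the kind of energy changes? The sequence starts with zero-point energy and runs on through enthalpy to free energy. The first stop shows a 17.6 kcal/mol barrier in electronic energy with zero-point energy above the separated molecules at ωB97M-V/def2-TZVP//B3LYP-D3(BJ)/ma-def2-SVP (with p functions on hydrogen) in a conductor-like polarizable continuum model of acetonitrile. Enthalpy then brings a 17.8 kcal/mol barrier in enthalpy above the separated molecules at ωB97M-V/def2-TZVP//B3LYP-D3(BJ)/ma-def2-SVP (with p functions on hydrogen) in a conductor-like polarizable continuum model of acetonitrile. The free energy of activation is the difference in Gibbs free energy between the transition state and the starting molecules, the quantity that enters the rate of the step. The harmonic treatment of free energy yields a 27.4 kcal/mol barrier in free energy (harmonic, 1 atm) above the separated molecules at ωB97M-V/def2-TZVP//B3LYP-D3(BJ)/ma-def2-SVP (with p functions on hydrogen) in a conductor-like polarizable continuum model of acetonitrile. Low modes treated after Grimme yield a 28.6 kcal/mol barrier in free energy (low modes after Grimme, 1 atm) above the separated molecules at ωB97M-V/def2-TZVP//B3LYP-D3(BJ)/ma-def2-SVP (with p functions on hydrogen) in a conductor-like polarizable continuum model of acetonitrile. The standard state is the remaining choice. At the molar standard state the harmonic treatment yields a 25.5 kcal/mol barrier in free energy (harmonic, 1 M) above the separated molecules at ωB97M-V/def2-TZVP//B3LYP-D3(BJ)/ma-def2-SVP (with p functions on hydrogen) in a conductor-like polarizable continuum model of acetonitrile. The Grimme treatment at that state yields a 26.7 kcal/mol barrier in free energy (low modes after Grimme, 1 M) above the separated molecules at ωB97M-V/def2-TZVP//B3LYP-D3(BJ)/ma-def2-SVP (with p functions on hydrogen) in a conductor-like polarizable continuum model of acetonitrile.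

From where is the climb counted? Up to this point every barrier has had the separated molecules as its zero. The path offers a second starting point. Here the calculation shows an 18.9 kcal/mol barrier in electronic energy above the complex of the two partners at ωB97M-V/def2-TZVP//B3LYP-D3(BJ)/ma-def2-SVP (with p functions on hydrogen) in a conductor-like polarizable continuum model of acetonitrile. In free energy the harmonic treatment at the molar standard state yields a 21.2 kcal/mol barrier in free energy (harmonic, 1 M) above the complex of the two partners at ωB97M-V/def2-TZVP//B3LYP-D3(BJ)/ma-def2-SVP (with p functions on hydrogen) in a conductor-like polarizable continuum model of acetonitrile. The Grimme treatment at that state yields a 19.9 kcal/mol barrier in free energy (low modes after Grimme, 1 M) above the complex of the two partners at ωB97M-V/def2-TZVP//B3LYP-D3(BJ)/ma-def2-SVP (with p functions on hydrogen) in a conductor-like polarizable continuum model of acetonitrile.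

Where does the step lead? The path has a reaction energy in electronic energy between the minima at the two ends of the path at ωB97M-V/def2-TZVP//B3LYP-D3(BJ)/ma-def2-SVP (with p functions on hydrogen) in a conductor-like polarizable continuum model of acetonitrile that comes to -7.9 kcal/mol. The geometry level shows a reaction energy in electronic energy between the minima at the two ends of the path at B3LYP-D3(BJ)/ma-def2-SVP (with p functions on hydrogen) in a conductor-like polarizable continuum model of acetonitrile that comes to -8.4 kcal/mol. The two sides have a reaction energy in electronic energy between the separate, relaxed molecules of the two sides at ωB97M-V/def2-TZVP//B3LYP-D3(BJ)/ma-def2-SVP (with p functions on hydrogen) in a conductor-like polarizable continuum model of acetonitrile that comes to -6.5 kcal/mol. The blind forecast of -6.0 kcal/mol for the reaction energy in electronic energy between the separate, relaxed molecules of the two sides at ωB97M-V/def2-TZVP//B3LYP-D3(BJ)/ma-def2-SVP (with p functions on hydrogen) in a conductor-like polarizable continuum model of acetonitrile came out 0.5 kcal/mol too high, which counts as a hit.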